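The question is how high the barrier of this step stands, and what that figure depends on: `c1ccc([C:7]#[N+:6][S-:9])cc1.Clc1ccc([C:3]#[CH:1])cc1>>Clc1ccc(-[c:3]2[s:9][n:6][c:7](-c3ccccc3)[cH:1]2)cc1`.

A phenyl ring sits on C7, which is bonded to N6, and N6 carries the terminal S9. On the alkyne, a chlorophenyl ring sits on C3, while C1 bears one hydrogen. The new bonds are C7-C1 and S9-C3. The product holds a five-membered ring with both aryl groups on it. As drawn, from left to right, this step is a 1,3-dipolar cycloaddition of a nitrile sulfide to an alkyne.

From the structures alone, the forecaster reasoned that the nitrile sulfide was a fleeting high-energy dipole, and that its frontier orbitals would lie close to those of the arylalkyne. It thought the phenyl on C7 and the chlorophenyl on C3 would both extend conjugation into the transition state, and that the barrier should be low. The forecaster reasoned that the reaction energy would come from trading two pi bonds for two new sigma bonds, plus the stabilisation of an aromatic ring. It thought the instability of the nitrile sulfide would add further driving force, and that the step should run strongly downhill.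

Any energy needs a convention first: unless something else is named, barriers are counted from the separated molecules and given in electronic energy, in the gas phase, at ωB97M-V/def2-TZVP//B3LYP-D3(BJ)/def2-SVP. The calculation finds an 11.7 kcal/mol barrier at ωB97M-V/def2-TZVP//B3LYP-D3(BJ)/def2-SVP in the gas phase, in electronic energy, above the separated molecules. The blind forecast of 12.0 kcal/mol for the barrier in electronic energy above the separated molecules at ωB97M-V/def2-TZVP//B3LYP-D3(BJ)/def2-SVP in the gas phase came out 0.3 kcal/mol too high, which counts as a hit.

The same saddle point can now be taken through the kinds of energy. The opening stop is an 11.8 kcal/mol barrier at ωB97M-V/def2-TZVP//B3LYP-D3(BJ)/def2-SVP in the gas phase, in electronic energy with zero-point energy, above the separated molecules. The next stop is an 11.9 kcal/mol barrier at ωB97M-V/def2-TZVP//B3LYP-D3(BJ)/def2-SVP in the gas phase, in enthalpy, above the separated molecules. The climb then comes out as a 22.6 kcal/mol barrier at ωB97M-V/def2-TZVP//B3LYP-D3(BJ)/def2-SVP in the gas phase, in free energy (harmonic, 1 atm), above the separated molecules. A separate treatment of the low modes yields a 24.5 kcal/mol barrier at ωB97M-V/def2-TZVP//B3LYP-D3(BJ)/def2-SVP in the gas phase, in free energy (low modes after Grimme, 1 atm), above the separated molecules.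

The standard state names the reference condition of a free energy: for dissolved species a fixed molar concentration, for gases a fixed pressure. On the molar reference, the harmonic treatment yields a 20.7 kcal/mol barrier at ωB97M-V/def2-TZVP//B3LYP-D3(BJ)/def2-SVP in the gas phase, in free energy (harmonic, 1 M), above the separated molecules. The Grimme treatment on that reference has a 22.7 kcal/mol barrier at ωB97M-V/def2-TZVP//B3LYP-D3(BJ)/def2-SVP in the gas phase, in free energy (low modes after Grimme, 1 M), above the separated molecules.

A second starting point of the count brings an 18.3 kcal/mol barrier at ωB97M-V/def2-TZVP//B3LYP-D3(BJ)/def2-SVP in the gas phase, in electronic energy, above the complex of the two partners. Counted from the complex of the two partners the barrier in electronic energy at B3LYP-D3(BJ)/def2-SVP in the gas phase is 8.8 kcal/mol higher than counted from the separated molecules. One caution: in a basis of this size each partner borrows the other's basis functions once the two are close, which lowers the complex and the transition state by a few kcal/mol against the separated molecules (basis-set superposition). In free energy, the same zero brings an 18.8 kcal/mol barrier at ωB97M-V/def2-TZVP//B3LYP-D3(BJ)/def2-SVP in the gas phase, in free energy (harmonic, 1 atm), above the complex of the two partners.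

Where does the step lead? The step delivers a reaction energy of -86.0 kcal/mol at ωB97M-V/def2-TZVP//B3LYP-D3(BJ)/def2-SVP in the gas phase, in electronic energy, between the separate, relaxed molecules of the two sides. For the energy of the whole step, the blind forecast of -65.0 kcal/mol for the reaction energy in electronic energy between the separate, relaxed molecules of the two sides at ωB97M-V/def2-TZVP//B3LYP-D3(BJ)/def2-SVP in the gas phase came out 21.0 kcal/mol too high. The path itself has a reaction energy of -79.3 kcal/mol at ωB97M-V/def2-TZVP//B3LYP-D3(BJ)/def2-SVP in the gas phase, in electronic energy, between the minima at the two ends of the path. The same path also carries a reaction energy of -71.4 kcal/mol at B3LYP-D3(BJ)/def2-SVP in the gas phase, in electronic energy, between the minima at the two ends of the path.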